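Note to self, reading this step as drawn, `C[C:7](C(N)C[CH:1](O)O)=[O:5]>>C[C:7]1([OH:5])C(N)C[C:1]1(O)O`: C7 is a ketone carbon, double-bonded to O5 and carrying a methyl group, and C1 is a carbon with two hydroxyl groups and H1 on it. By its class are meant the steps of two public data sets, computed anew, that share its pattern of bonds formed, broken and changed in order between the same elements.

The reactant is one open chain of five carbons with no formal charge anywhere. Start at the methyl group and it runs through C7, then a carbon bearing an amino group and one hydrogen, then a methylene carbon, and it ends at C1. C7 has three neighbours as drawn: the methyl carbon, O5 and the amino-bearing carbon. C1 has four: the methylene carbon, the two hydroxyl oxygens and H1. Two carbons separate C1 from C7 along the chain. The amino group stands on the carbon next to C7, one atom away from the reacting set, and the methylene carbon is the neighbour of C1.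

Two bonds form and one breaks. C1-C7 forms, joining the two ends of that four-carbon stretch. C1-H1 breaks and O5-H1 forms, and C7-O5 drops to a single bond. So the hydrogen on the diol carbon ends up on the ketone oxygen. At the saddle point, C1, C7, O5 and H1 make a ring of four atoms.

New in the product is a carbon ring of four atoms, closed by the bond between C1 and C7. C7 now bears a hydroxyl group, made of O5 and the former H1, beside its methyl group, and C1 bears its two hydroxyl groups and two ring carbons.

The geometries come from B3LYP-D3(BJ)/def2-SVP; the barriers, electronic energies in the gas phase, count from the minimum at the reactant end of the path. From B3LYP/def2-SVP to B3LYP-D3(BJ)/def2-SVP this step's barrier goes from 89.4 kcal/mol to 88.4 kcal/mol: by -1.0 kcal/mol. That move has a median of -0.5 kcal/mol in its class (95 steps computed alike) and runs from -1.4 kcal/mol to 0.0 kcal/mol in eight of ten: this step lies inside that span. Between B3LYP/def2-SVP and B3LYP-D3(BJ)/def2-SVP the class's median move is small, -0.5 kcal/mol: on a next step of this class computed alike it is the allowance that counts: 0.9 kcal/mol around the barrier at B3LYP/def2-SVP with the median added, as in eight of ten or more of these steps. For this step the sum is 88.9 kcal/mol and the barrier at B3LYP-D3(BJ)/def2-SVP 88.4 kcal/mol: 0.5 kcal/mol apart, within the allowance; with nothing added the two barriers lie 1.0 kcal/mol apart; this step is one of the 95 steps counted.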